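How do I read this step from its structures, and what becomes of its reaction energy?

Read the groups beside the reacting atoms straight off the drawing: `CS(=O)(=O)[C-:2]([N+:1](C)=[CH2:7])[C:8](C(F)(F)F)=[O:3]>>CS(=O)(=O)[C:2]1=[C:8](C(F)(F)F)[O:3][CH2:7][N:1]1C`. As drawn, from left to right, this step is a ring closure of an acyl azomethine ylide to a 4-oxazoline.

The reactant is one open-chain molecule with two formal charges, a minus on C2 and a plus on N1. A methylsulfonyl group sits on C2. N1 bears a methyl group and is doubly bonded to C7, a methylene end. C8 bears a trifluoromethyl group and is the carbon of a carbonyl group whose oxygen is O3. Along the chain C7, N1, C2, C8, O3, the methylene carbon stands at one end and the carbonyl oxygen at the other.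

The product is one molecule with a five-membered ring and no formal charge. One bond is new on the product side: C7-O3 forms and closes the ring. N1-C7 drops to a single bond, and C8-O3 drops to a single bond. C2-C8 rises to a double bond. No bond between two atoms is gone outright on the product side. The two sides hold the same atoms.

A reaction energy here is the product side's energy less the reactant side's, taken between the reactant and the product, each at its lowest located minimum; the level is B3LYP-D3(BJ)/def2-SVP in the gas phase, for geometries and harmonic frequencies too; the class is one in which one molecule becomes another; each species counts as an ideal gas at 1 atm, 298.15 K; what is called the entropy term is minus the temperature times the change of entropy: plus where entropy is lost, minus where it is gained. The correction of this step is +0.7 kcal/mol: its reaction energy is -6.5 kcal/mol in electronic energy and -5.8 kcal/mol in free energy. Over all 17,607 computed steps in which one molecule becomes another, whatever their class, none larger than 26 non-hydrogen atoms, the corrections centre on a median of +0.1 kcal/mol, with four in five between -1.6 kcal/mol and +3.1 kcal/mol; a step of an unknown class can go by the rule by the count of molecules: its electronic reaction energy alone, with a margin of 3.0 kcal/mol. In this class by itself 55 steps are counted: a median correction of +1.3 kcal/mol, with four in five from +0.8 kcal/mol to +1.8 kcal/mol; this step's own correction lies under that range. For a further step of the class: add 1.3 kcal/mol to its electronic reaction energy to obtain the one in free energy; margin 0.5 kcal/mol (how far that range reaches from its median: at least four in five of the counted steps stay within that margin); what the margin covers is the correction's spread, not the error of a reaction energy. This step by the count of molecules: -6.5 kcal/mol unchanged, against -5.8 kcal/mol from the calculation, a gap of 0.7 kcal/mol, inside the count's margin of 3.0 kcal/mol. Worked with the class's median, -6.5 kcal/mol plus 1.3 kcal/mol comes to -5.2 kcal/mol, which lies 0.6 kcal/mol from the computed -5.8 kcal/mol, outside the class's margin of 0.5 kcal/mol; here the class's rule comes nearer.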